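`C1CC1[N+:1](=[CH2:7])[O-:2].C[C:4]#[C:3]c1c(F)c(F)c(F)c(F)c1F`

Look at the one thing that differs between these two reactions: the group on C3 of the alkyne. In one member the alkyne is `C[C:4]#[C:3]c1c(F)c(F)c(F)c(F)c1F`, with a pentafluorophenyl group on C3. In the other it is `C[C:4]#[C:3]c1ccc(Cl)cc1`, with a 4-chlorophenyl group on that same carbon. Everything else stays put: C4 carries its methyl group in both, and the partner is `C=[N+]([O-])C1CC1` in both.

Where does the change sit relative to the reacting atoms? Read it off the reaction as drawn for the first member: `C1CC1[N+:1](=[CH2:7])[O-:2].C[C:4]#[C:3]c1c(F)c(F)c(F)c(F)c1F>>C[C:4]1=[C:3](c2c(F)c(F)c(F)c(F)c2F)[CH2:7][N:1](C2CC2)[O:2]1`. You can see two bonds form, C7-C3 and O2-C4. C7-N1 drops to a single bond, and the triple bond C3-C4 becomes a double bond. C3, C4, O2, N1 and C7 make up the new five-membered ring. The varied group therefore stands directly on an atom that gains a bond, and C4, the other alkyne carbon, gains one too.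

That leaves you with some open questions. What does the swap do to the barrier? Does anything change at the bond on the carbon that carries the group? What about the atoms around it?

Take the barrier to begin with. Energies are given in electronic energy at ωB97M-V/def2-TZVP//B3LYP-D3(BJ)/def2-SVP in the gas phase and a barrier is counted from the complex of the two partners, unless something else is named. In the calculation, going from the pentafluorophenyl member to the 4-chlorophenyl member raises the barrier in electronic energy above the complex of the two partners at ωB97M-V/def2-TZVP//B3LYP-D3(BJ)/def2-SVP in the gas phase by 2.6 kcal/mol, from 18.4 kcal/mol to 21.0 kcal/mol.

Now go to each transition state. Charges are IAO charges and bond orders are Wiberg bond orders in the IAO basis, at B3LYP-D3(BJ)/def2-SVP. The group stands on C3, and the bond to ask about next is C7-C3, then O2-C4. How do these two stand in the pentafluorophenyl member? C7-C3 and O2-C4 are about equally far along at the transition state of the pentafluorophenyl member. And in the 4-chlorophenyl member? At the transition state of the 4-chlorophenyl member, C7-C3 and O2-C4 are about equally far along.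

Where on the path do you find these saddle points? The transition state is early in both members. What about C7 and O2, the atoms that come from the other partner, and the evenness of the bond changes? The two members are about the same in the mean share of their change in bond order that the two forming bonds have made, the charge on C7, the charge on O2 and the synchronicity, all at the transition state.

Now turn to the two alkyne carbons. On the carbon that carries the group, the calculation shows C3 with a charge of -0.14 e at the transition state of the pentafluorophenyl member, and beside it stands C3 with a charge of -0.12 e at the transition state of the 4-chlorophenyl member. And at the neighbouring carbon? The charge on C4 at the transition state of the 4-chlorophenyl member, 0.04 e, is more negative than that at the transition state of the pentafluorophenyl member, 0.07 e.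

Where does the step end? The ring is closed in `CC1=C(c2c(F)c(F)c(F)c(F)c2F)CN(C2CC2)O1` and in `CC1=C(c2ccc(Cl)cc2)CN(C2CC2)O1`, and for these two, the reaction energy in electronic energy between the minima at the two ends of the path at ωB97M-V/def2-TZVP//B3LYP-D3(BJ)/def2-SVP in the gas phase for the 4-chlorophenyl member, -41.0 kcal/mol, is higher than that for the pentafluorophenyl member, -42.9 kcal/mol.

How far does the effect on the barrier hang on the level of theory? See for yourself. The calculation also has a barrier for the pentafluorophenyl member of 16.1 kcal/mol in electronic energy above the complex of the two partners at B3LYP-D3(BJ)/def2-SVP in the gas phase. Next to it stands a barrier for the 4-chlorophenyl member of 19.2 kcal/mol in electronic energy above the complex of the two partners at B3LYP-D3(BJ)/def2-SVP in the gas phase.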